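`c1ccccc1Cn1c2nc(NCc3ccncc3)nc(c2n[c:3]1[O-:8])N.[Br:6][CH2:7]C=C`

The bonds to make and break are O8-C7 and C7-Br6, in the step drawn as `c1ccccc1Cn1c2nc(NCc3ccncc3)nc(c2n[c:3]1[O-:8])N.[Br:6][CH2:7]C=C>>N(c1nc(N)c2c(n1)n(Cc1ccccc1)[c:3](n2)[O:8][CH2:7]C=C)Cc1ccncc1.[Br-:6]`. O8-C7 forms and C7-Br6 breaks, and the bromine comes off as bromide. What happens here is a halide displacement at carbon by an aryloxide.

Now look at what sits on the reacting atoms. On the substrate, O8 carries the minus sign and is bonded to C3, a ring carbon flanked by two ring nitrogens, one of which bears the benzyl group. The same molecule also has an amino group and a second amine nitrogen with a pyridylmethyl group on it, but none of these has a bond made or broken as drawn. On the allyl bromide, C7 is a methylene carbon with the bromine on one side and the vinyl group on the other. In the product, O8 sits between C3 and C7, and the molecule is neutral.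

To keep the terms straight, Wiberg bond orders and charges are those of GFN2-xTB. A chemist planning this wants a few things answered. How long are the two reacting bonds at the transition state? How far has each one changed there? Which partner hands charge to which? And how high is the barrier?

On the two sides of the step, the computation finds C7-Br6 at 1.98 Å at the reactant end and O8-C7 measuring 1.45 Å at the path's product end. The saddle point itself has lengths of 2.04 Å for O8-C7 and 2.50 Å for C7-Br6 at the saddle. That structure carries an O8-C7 bond order of 0.30 and a C7-Br6 bond order of 0.46. The bond tying O8 to the ring, drawn single on both sides, comes out with a C3-O8 bond order of 1.35.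

Which way does the charge go? The substrate has given up charge at the transition state, and the allyl bromide has taken up charge at the saddle point.

That leaves the height. Both energies and geometries come from OrbMol v2, a neural network potential. For the energies, gas-phase free energy (298 K and 1 atm, low modes after Grimme) is meant, counted from the complex of the two partners, unless noted. The step comes out with a 16.7 kcal/mol barrier. The path started from a single starting conformer. The potential was fitted to ωB97M-V in def2-TZVPD.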